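`C[C:9](/C(N)=C\O)=[O:6].[CH4:3]`

Notes to self on a methane addition to a ketone. Bonds to keep in view: C9-C3 forms, O6-H3 forms, C3-H3 breaks, and C9-O6 drops to a single bond. The four reacting atoms C9, O6, H3 and C3 make a ring of four atoms at the saddle point. The whole step for one member is `C[C:9](/C(N)=C\O)=[O:6].[CH4:3]>>C[C:9](/C(N)=C\O)([OH:6])[CH3:3]`.

What is changed? Both ketones carry a methyl group and a substituted vinyl group on C9, the carbonyl carbon that takes up the new bond to C3. In `C[C:9](=[O:6])/C(N)=C\O` the amino group sits on the vinyl carbon bonded to C9 and the hydroxy group on the outer vinyl carbon. In `C[C:9](=[O:6])/C=C(\N)O` both the amino and the hydroxy group sit on the outer vinyl carbon, and the vinyl carbon next to C9 carries only hydrogen. The methane partner `C` is the same in both. The change is in the group on C9, one and two atoms out from a reacting atom.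

Questions to hold open: how high is each barrier? Which of the ring bonds differs between the two saddle points? Where does the charge sit on the four ring atoms?

Conventions for the energies: barriers are counted from the separate reactants, each as the data set optimised it on its own; unless something else is named they are given in electronic energy, in the gas phase, at B3LYP-D3/TZVP. The energies are the RGD1 data set's own, at B3LYP-D3/TZVP; the set assigned each saddle point to its reaction with a trained classifier and reports no path followed from any of them at a DFT level; bond orders and charges are ours, at B3LYP-D3(BJ)/def2-SVP on the data set's geometries.

For the barrier the calculation gives this result: from the 1-amino-2-hydroxyvinyl member to the 2-amino-2-hydroxyvinyl member the barrier in electronic energy at B3LYP-D3/TZVP in the gas phase (above the separate reactants, each as the data set optimised it on its own) goes down by 1.3 kcal/mol, from 81.9 kcal/mol to 80.6 kcal/mol.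

Conventions for everything below: by bond order is meant the Wiberg bond order in the IAO basis, by charge the IAO charge, at B3LYP-D3(BJ)/def2-SVP on the data set's geometries.

The varied group stands on C9. The bond at C9 to ask about is C9-C3, and the calculation gives that C9-C3 at the transition state of the 2-amino-2-hydroxyvinyl member, 2.41 Å, is longer than that bond at the transition state of the 1-amino-2-hydroxyvinyl member, 2.01 Å. Then the hydrogen H3, held between C3 and O6. On the carbon side, C3-H3 at the transition state of the 1-amino-2-hydroxyvinyl member, 1.39 Å, is shorter than that bond at the transition state of the 2-amino-2-hydroxyvinyl member, 1.62 Å. On the oxygen side, O6-H3 at the transition state of the 2-amino-2-hydroxyvinyl member, 1.12 Å, is shorter than that bond at the transition state of the 1-amino-2-hydroxyvinyl member, 1.31 Å.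

How far has each bond come inside each saddle point? For one member, C3-H3 is further along than C9-C3 at the transition state of the 1-amino-2-hydroxyvinyl member, and C3-H3 is further along than O6-H3 at the transition state of the 1-amino-2-hydroxyvinyl member. For the other member, O6-H3 is further along than C9-C3 at the transition state of the 2-amino-2-hydroxyvinyl member, and at the transition state of the 2-amino-2-hydroxyvinyl member, C3-H3 is further along than C9-C3. On position, the transition state is central in both members.

Charges on the ring atoms next, going round from the methyl carbon. By the calculation, the charge on C3 at the transition state of the 1-amino-2-hydroxyvinyl member, -0.58 e, is more positive than that at the transition state of the 2-amino-2-hydroxyvinyl member, -0.74 e. For the hydrogen in between, the charge on H3 at the transition state of the 1-amino-2-hydroxyvinyl member, 0.36 e, is more positive than that at the transition state of the 2-amino-2-hydroxyvinyl member, 0.32 e. For the oxygen, the charge on O6 at the transition state of the 2-amino-2-hydroxyvinyl member, -0.59 e, is more positive than that at the transition state of the 1-amino-2-hydroxyvinyl member, -0.66 e. For the carbonyl carbon, the charge on C9 at the transition state of the 1-amino-2-hydroxyvinyl member, 0.36 e, and that at the transition state of the 2-amino-2-hydroxyvinyl member, 0.37 e, are about the same.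

The products are `C[C:9]([CH3:3])([OH:6])/C(N)=C\O` and `C[C:9]([CH3:3])([OH:6])/C=C(\N)O`, each one molecule with two methyl groups and a hydroxy group on C9. For the energy of the step the calculation gives that the reaction energy in electronic energy at B3LYP-D3/TZVP in the gas phase (between the molecules of the two sides, each as the data set optimised it on its own) for the 2-amino-2-hydroxyvinyl member, 10.8 kcal/mol, is higher than that for the 1-amino-2-hydroxyvinyl member, 2.3 kcal/mol.

Does the C9-C3 distance at the transition state go along with the barrier in this pair?

In this pair the lower barrier in electronic energy at B3LYP-D3/TZVP in the gas phase goes with the longer C9-C3 distance at the transition state.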